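`CC/[N:1]=[C:7](\C)[O:4][C:6](=O)c1ccccc1Cl`

Both reactions share one core. In each, an ethyl group sits on N1, a methyl group sits on C7, N1 is double-bonded to C7, and O4 links C7 to the carbonyl carbon C6. The 2-chlorophenyl member runs as `CC/[N:1]=[C:7](\C)[O:4][C:6](=O)c1ccccc1Cl>>CC[N:1]([C:7](C)=[O:4])[C:6](=O)c1ccccc1Cl`, and the propyl member runs as `CCC[C:6](=O)[O:4]/[C:7](C)=[N:1]/CC>>CCC[C:6](=O)[N:1](CC)[C:7](C)=[O:4]`.

Reading the drawings, N1-C6 forms and O4-C6 breaks in both. As drawn, C7-N1 drops to a single bond and C7-O4 rises to a double bond. One thing differs: the group on C6, a 2-chlorophenyl ring in one reaction and a propyl chain in the other. C6 is the atom at which one bond forms and another breaks, and the change stands on that reacting atom itself.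

A sceptic has three things to establish here. What does exchanging one group for the other do to the barrier? Does the exchange reach the structure and the charges at the saddle point? And where does each step end?

For what follows, unless the sentence names something else, read every energy as electronic energy at ωB97M-V/def2-TZVP on geometries from B3LYP-D3(BJ)/def2-SVP in the gas phase and every barrier as measured from the reactant at its lowest located minimum. How high is each barrier? For the step as drawn, going from the 2-chlorophenyl member to the propyl member raises the barrier in electronic energy above the reactant at its lowest located minimum at ωB97M-V/def2-TZVP//B3LYP-D3(BJ)/def2-SVP in the gas phase by 1.7 kcal/mol, from 17.9 kcal/mol to 19.6 kcal/mol.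

A barrier alone tells nothing of the structure at the saddle point, and that structure has to be examined next. For the bonds and atoms there, by bond order is meant the Wiberg bond order in the IAO basis, by charge the IAO charge, at B3LYP-D3(BJ)/def2-SVP. Where on the path does the saddle point stand? The transition state is central in both members.

C6 carries the change, and the bonds at C6 are the ones to ask about: N1-C6, then O4-C6. Do their distances move with the group, and do the charges on O4 and C6? In the calculation, the two members are about the same in the N1-C6 distance, the O4-C6 distance, the charge on O4 and the charge on C6, all at the transition state.

That leaves the nitrogen end of the new bond. What charge sits on N1 in each reaction? The optimised saddle points show a charge of -0.26 e on N1 at the transition state of the 2-chlorophenyl member beside a charge of -0.28 e on N1 at the transition state of the propyl member.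

Now the end of the path. Each product has N1 bonded to both C6 and C7, and each of those two carbons carries a carbonyl oxygen. What separates product from reactant in energy? Computed from end to end, the reaction energy in electronic energy between the reactant and the product, each at its lowest located minimum at ωB97M-V/def2-TZVP//B3LYP-D3(BJ)/def2-SVP in the gas phase for the propyl member, -16.0 kcal/mol, is higher than that for the 2-chlorophenyl member, -17.8 kcal/mol.

One check remains: does the barrier difference hang on the energy method? Read on the energies of the geometry optimisation, the barrier in electronic energy above the reactant at its lowest located minimum at B3LYP-D3(BJ)/def2-SVP in the gas phase for the propyl member, 18.1 kcal/mol, is higher than that for the 2-chlorophenyl member, 16.4 kcal/mol.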